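Which bonds change between the two sides of `C/[N:4]=[CH:8]/[CH:5]=[CH:9]\[O:2][C:3](=O)c1ccccc1>>C[N:4](/[CH:8]=[CH:5]\[CH:9]=[O:2])[C:3](=O)c1ccccc1`, and what stands at the reacting atoms?

In the reactant, `C/[N:4]=[CH:8]/[CH:5]=[CH:9]\[O:2][C:3](=O)c1ccccc1`, the benzoyl carbon C3 carries a phenyl ring and a carbonyl oxygen and is bound to O2, and O2 is bound in turn to C9. This molecule is an enol ester. At the other end of the same chain stands N4, an imine nitrogen that bears a methyl group and is joined to C8 by a double bond. C8 and C5 each carry one hydrogen, and C5 is doubly bonded to C9, which also carries one hydrogen. The product, `C[N:4](/[CH:8]=[CH:5]\[CH:9]=[O:2])[C:3](=O)c1ccccc1`, is an amide whose chain ends in an aldehyde: N4 bears the methyl group, C8 and C3, and C9 carries one hydrogen and O2.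

The step drawn here, read from left to right, is a 1,5-shift of an acyl group from oxygen to nitrogen.

The new bond on the product side is N4-C3, and the bond that is gone is O2-C3. Along the chain the double bonds change places: N4-C8 drops to a single bond, C5-C9 drops to a single bond, C8-C5 rises to a double bond, and C9-O2 rises to a double bond.

By reaction energy is meant the difference between the reactant and the product, each at its lowest located minimum; electronic energies in the gas phase are used throughout; one set of geometries, optimised at B3LYP-D3(BJ)/def2-SVP, serves both levels. For this step the calculation gives a reaction energy of -6.1 kcal/mol at B3LYP-D3(BJ)/def2-SVP and of -3.4 kcal/mol at ωB97M-V/def2-TZVP; that is a shift of +2.7 kcal/mol. For this class (156 counted steps), the shift has its median at +2.6 kcal/mol; +0.7 kcal/mol to +3.4 kcal/mol holds eight of ten; among those counted, this step lies inside that span. For a further step in this class, add 2.6 kcal/mol to the value at B3LYP-D3(BJ)/def2-SVP, and the result estimates that step's reaction energy at ωB97M-V/def2-TZVP, allowing 1.9 kcal/mol (how far that span reaches from its median); the margin is on the shift between the two levels alone, not on how accurate either level is. Applied to this step, the rule turns -6.1 kcal/mol into -3.5 kcal/mol (plus 2.6 kcal/mol); the calculation at ωB97M-V/def2-TZVP has -3.4 kcal/mol; the two values lie 0.1 kcal/mol apart, inside the margin.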